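`C=CC[N+:4](=[CH2:9])[O-:2].O=[N+]([O-])[CH:5]=[CH2:6]`

The ring of atoms where the bonds change runs C9, N4, O2, C5, C6 and back to C9, five atoms at the transition state of this step, which has an exo shape: `C=CC[N+:4](=[CH2:9])[O-:2].O=[N+]([O-])[CH:5]=[CH2:6]>>C=CC[N:4]1[CH2:9][CH2:6][C@H:5]([N+](=O)[O-])[O:2]1`. The step drawn here, read from left to right, is a 1,3-dipolar cycloaddition of a nitrone to an alkene.

Notes to self, going through the structures atom by atom. The left partner, `C=CC[N+:4](=[CH2:9])[O-:2]`, is the nitrone. N4 carries the formal positive charge and O2 the formal negative one. N4 is double-bonded to C9 and single-bonded to O2. C9 is a bare methylene end: two hydrogens, no substituent. The third group on N4 is an allyl group. Its terminal double bond has no label and stands unchanged on the product side, so it is a spectator in this step, though the group is attached directly to a reacting atom.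

The other partner, `[CH2:6]=[CH:5][N+](=O)[O-]`, is nitroethene. C5 bears the nitro group and one hydrogen. C6 is again a bare methylene end. So one reacting atom of the alkene carries a substituent and the other carries none, and neither of the two carbons that get joined up here carries one: C9 and C6 both have hydrogens alone.

Now the bonds. Two bonds form: C9-C6 joins the two methylene ends, and O2-C5 joins the nitrone oxygen to the carbon bearing the nitro group. C9-N4 drops to a single bond, and C6-C5 drops to a single bond. The link between N4 and O2 is drawn single on both sides.

The product is `C=CC[N:4]1[CH2:9][CH2:6][C@H:5]([N+](=O)[O-])[O:2]1`. Its ring closes through N4, C9, C6, C5 and O2, with the two methylene groups side by side and O2 between N4 and C5. The formal charges on N4 and O2 are gone, while the nitro group keeps its own. N4 still bears the allyl group. C5 now holds O2, C6, the nitro group and one hydrogen, and it is drawn as a stereocentre with one configuration.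

Counted from the complex of the two partners, the energies are electronic, at B3LYP-D3(BJ)/def2-SVP in the gas phase; how far a bond has come is measured by the share made of its change in Wiberg bond order from end to end of the path. The barrier comes to 7.9 kcal/mol, the reaction energy to -27.3 kcal/mol. At the saddle point C9-C6 measures 2.06 Å (bond order 0.46) and O2-C5 measures 2.23 Å (bond order 0.28). On the mean the two forming bonds have come 34% of their way at the saddle point; the 415 steps of its class computed alike show a median of 39%, eight of ten between 30% and 42%: this step lies inside that span. Halved at the median of their reaction energies, -20.9 kcal/mol, these steps show a median of 37% at the saddle points of the more downhill half and of 41% in the other half: in this class the bonds have come less far at the saddle points of the more downhill steps; this step is of the more downhill half. Beside two other classes computed alike, from the most downhill on, each with its median reaction energy and the median of how far the bonds have come at its saddle points: 57 steps of the kind a 1,3-dipolar cycloaddition of an azomethine imine to an alkyne: -58.7 kcal/mol, 24%; this step's own class, 415 steps: -20.9 kcal/mol, 39%; 34 steps of the kind a [2+2] cycloreversion of a beta-lactam to an alkene and an isocyanate: +13.8 kcal/mol, 66%. Eight of ten or more of the steps of this step's class keep within 9 points of its median; allow for as much on a next step of the class; less far the more downhill that next step is.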